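`c1ccc([SiH2:3][CH2:2][C:5]#[N:6])cc1`

Student: What does silicon do on its way from C2 to N6 in this step, and what does the trip cost?

Tutor: Let us begin with the groups as they are drawn. Si3 carries a phenyl group and two hydrogens, and its remaining bond goes to the methylene carbon C2. Next to C2 stands the cyano group, with C5 joined to N6 by a triple bond. The reaction as drawn is `c1ccc([SiH2:3][CH2:2][C:5]#[N:6])cc1>>c1ccc([SiH2:3][N:6]=[C:5]=[CH2:2])cc1`. On the right side Si3 sits on N6, and C2, C5 and N6 are linked by two double bonds. So Si3-N6 forms and Si3-C2 breaks, while C2-C5 rises to a double bond and C5-N6 goes from triple to double as drawn. The step drawn here, read from left to right, is a 1,3 shift of silicon from carbon to nitrogen in alpha-silyl nitriles.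

Student: And what would one have expected from the structures alone?

Tutor: From the structures one would expect Si3 to bridge C2 and N6 with partial bonds to both. The forecaster reasoned that the two bond changes would be strongly coupled. The forecaster reasoned that the nitrile would have to bend before N6 could receive silicon. It expected the new Si3-N6 contact to develop first, and it expected Si3-C2 to break slightly later. The forecaster reasoned that even silicon would meet a barrier in such a cyclic shift. The forecaster judged the product to be of similar or slightly lower stability than the reactant, and it concluded that the transition state should sit roughly midway. It pictured a single transition state with no intermediate, so the path should run in one stage.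

Now to the calculation. From here on, energies are given in electronic energy at B3LYP-D3(BJ)/def2-SVP in the gas phase and a barrier is counted from the minimum at the reactant end of the path, unless something else is named. Throughout, the bond orders are of Wiberg's kind, in the IAO basis. Watch Si3-N6 and Si3-C2 on the climb: 25% of the way along the stretch of the path in which the bonds change, the electronic energy at B3LYP-D3(BJ)/def2-SVP in the gas phase lies 43.4 kcal/mol above the minimum at the reactant end of the path; Si3-N6 measures 2.45 Å (bond order 0.09), Si3-C2 measures 2.23 Å (0.56).

Student: Where does the transition state lie?

Tutor: 43% of the stretch of the path in which the bonds change lies before the transition state. Concerning its position, the blind forecast that the transition state would be central holds: judged by how far the bond changes have come at the transition state, 50% on average (under 40% early, over 60% late), the transition state is central; the per cent of the stretch says where it lies on the way, which is another measure.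

Student: How high is that point?

Tutor: The climb comes out as a barrier of 52.0 kcal/mol in electronic energy above the minimum at the reactant end of the path at ωB97M-V/def2-TZVP//B3LYP-D3(BJ)/def2-SVP in the gas phase. Beside it stands a barrier of 54.8 kcal/mol in electronic energy above the minimum at the reactant end of the path at B3LYP-D3(BJ)/def2-SVP in the gas phase. The blind forecast of 31.0 kcal/mol for the barrier in electronic energy above the minimum at the reactant end of the path at B3LYP-D3(BJ)/def2-SVP in the gas phase came out 23.8 kcal/mol too low.

Student: What about the sequence of Si3-N6 and Si3-C2?

Tutor: The blind forecast that Si3-N6 would change before Si3-C2 along the path has the numbers leaning against it: the bond orders put Si3-C2 ahead, though not by enough on every measure for a firm call. Over the path as a whole, the forecast that the path would run in one stage holds: along the path the bonds change in one stage.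

Now take Si3-N6 and Si3-C2 once more, beyond the saddle point: 51% of the way along the stretch of the path in which the bonds change, the electronic energy at B3LYP-D3(BJ)/def2-SVP in the gas phase lies 52.5 kcal/mol above the minimum at the reactant end of the path; Si3-N6 measures 2.07 Å (bond order 0.37), Si3-C2 measures 2.58 Å (0.13). The path goes on beyond the point at 51% of that stretch: the energy there is still 43.6 kcal/mol above the minimum at the product end of the path. For the whole step, the calculation gives a reaction energy that comes to 8.9 kcal/mol in electronic energy between the minima at the two ends of the path at B3LYP-D3(BJ)/def2-SVP in the gas phase. At this level the product lies further above the reactant than the forecast of similar or slightly lower stability suggested.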